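The reactant `F[CH2:6][C:2][Cl:3]` has a fluorine atom on C6, and the same carbon also holds two hydrogens, one of them H6. Next to it stands C2, a carbon with two neighbours: C6 and the chlorine atom Cl3. The reaction as drawn is `F[CH2:6][C:2][Cl:3]>>F/[CH:6]=[CH:2]\[Cl:3]`. As drawn, from left to right, this step is a 1,2-shift of hydrogen in a singlet carbene. Reading the two sides against each other, H6-C6 breaks and H6-C2 forms. C6-C2 rises to a double bond. In the product each of the two carbons carries one halogen and one hydrogen: fluorine and a hydrogen on C6, chlorine and the former H6 on C2.

The saddle point of this step and the minima on both sides were optimised at B3LYP-D3(BJ)/def2-SVP in the gas phase. Each further level is a single point on those geometries. Several questions are open. How high is the barrier at the level of the optimisation? What does each of the other levels give for this saddle point? What reaction energy stands at each level? And how far does each barrier lie from that of the optimisation level?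

For all that comes next, energies are given in electronic energy at B3LYP-D3(BJ)/def2-SVP in the gas phase, unless something else is named, and a barrier is counted from the reactant at its lowest located minimum. The level of the optimisation yields an 8.7 kcal/mol barrier in electronic energy above the reactant at its lowest located minimum at B3LYP-D3(BJ)/def2-SVP in the gas phase. The first single-point level gives a 9.9 kcal/mol barrier in electronic energy above the reactant at its lowest located minimum at B3LYP/6-31G(d)//B3LYP-D3(BJ)/def2-SVP in the gas phase. The next one, with another basis set, arrives at a 10.0 kcal/mol barrier in electronic energy above the reactant at its lowest located minimum at B3LYP-D3(BJ)/def2-TZVP//B3LYP-D3(BJ)/def2-SVP in the gas phase. Turning to a different functional, the calculation has an 8.4 kcal/mol barrier in electronic energy above the reactant at its lowest located minimum at M06-2X/6-311+G(d,p)//B3LYP-D3(BJ)/def2-SVP in the gas phase. One further functional brings a 9.0 kcal/mol barrier in electronic energy above the reactant at its lowest located minimum at ωB97X-D/6-311+G(d,p)//B3LYP-D3(BJ)/def2-SVP in the gas phase.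

Now the two ends of the step. The level of the optimisation yields a reaction energy of -59.1 kcal/mol in electronic energy between the separate, relaxed molecules of the two sides at B3LYP-D3(BJ)/def2-SVP in the gas phase. The first single-point level has a reaction energy of -58.8 kcal/mol in electronic energy between the separate, relaxed molecules of the two sides at B3LYP/6-31G(d)//B3LYP-D3(BJ)/def2-SVP in the gas phase. Its successor in the same order has a reaction energy of -56.8 kcal/mol in electronic energy between the separate, relaxed molecules of the two sides at B3LYP-D3(BJ)/def2-TZVP//B3LYP-D3(BJ)/def2-SVP in the gas phase. The third gives a reaction energy of -58.2 kcal/mol in electronic energy between the separate, relaxed molecules of the two sides at M06-2X/6-311+G(d,p)//B3LYP-D3(BJ)/def2-SVP in the gas phase. The fourth stands at a reaction energy of -57.3 kcal/mol in electronic energy between the separate, relaxed molecules of the two sides at ωB97X-D/6-311+G(d,p)//B3LYP-D3(BJ)/def2-SVP in the gas phase.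

That leaves the barriers, each set beside the one from the level of the optimisation. For the first single-point level, going from B3LYP-D3(BJ)/def2-SVP to B3LYP/6-31G(d)//B3LYP-D3(BJ)/def2-SVP, in electronic energy in the gas phase, raises the barrier, counted from the reactant at its lowest located minimum, by 1.2 kcal/mol. With the other basis set, going from B3LYP-D3(BJ)/def2-SVP to B3LYP-D3(BJ)/def2-TZVP//B3LYP-D3(BJ)/def2-SVP, in electronic energy in the gas phase, raises the barrier, counted from the reactant at its lowest located minimum, by 1.3 kcal/mol. For the third level, going from B3LYP-D3(BJ)/def2-SVP to M06-2X/6-311+G(d,p)//B3LYP-D3(BJ)/def2-SVP, in electronic energy in the gas phase, moves the barrier, counted from the reactant at its lowest located minimum, by 0.3 kcal/mol, which counts as about the same. For the fourth, going from B3LYP-D3(BJ)/def2-SVP to ωB97X-D/6-311+G(d,p)//B3LYP-D3(BJ)/def2-SVP, in electronic energy in the gas phase, moves the barrier, counted from the reactant at its lowest located minimum, by 0.3 kcal/mol, which counts as about the same.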